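Look at the reactant, `C#[C:2][C@H:1](O)[C:7](O)=[O:8]`, and see what sits around the reacting atoms. C1 is a stereocentre that bears a hydrogen, a hydroxyl group, the ethynyl group through C2, and the carboxylic acid carbon C7. C7 in turn bears a hydroxyl group and the carbonyl oxygen O8. C2 is the inner carbon of a terminal alkyne.

Now put the product beside it: `C#[C:2][O:8]/[C:7](O)=[CH:1]/O`. What has changed? The alkynyl carbon C2 is bonded to O8 and not to C1. So C2-O8 forms and C1-C2 breaks. The drawing also shows C1-C7 rising to a double bond, while C7-O8 drops to a single bond. Count the atoms involved: C1, C2, O8 and C7. They make a ring of four at the transition state, and the ethynyl group sits between the carbon that gives it up and the oxygen that receives it.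

That leaves you with questions the drawings cannot answer. How close is C2 to each of its two partners at the saddle point? Which of the two bonds has changed by the greater share? And how high is the barrier?

Take the geometry to begin with. The calculation gives lengths of 1.47 Å for C2-O8 and 1.88 Å for C1-C2 at the transition state.

To turn distances into shares of change you need a measure of bonding: the bond orders are of Wiberg's kind, in the IAO basis and the charges are IAO charges, at B3LYP-D3(BJ)/def2-SVP on the data set's geometries. On that measure the calculation finds C2-O8 with a bond order of 0.82 at the transition state and C1-C2 with a bond order of 0.51. How do the two compare? C2-O8 is further along than C1-C2 at the transition state. In shares, C2-O8 has made 73% of its change in bond order at the transition state, and C1-C2 has made 50% of its change in bond order. What of the two bonds that only change order? The calculation gives C1-C7 with a bond order of 1.20 and C7-O8 with a bond order of 1.22. Which side does the saddle point look like? By the calculation, the transition state is late.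

Now you can ask about energies, and a word on conventions is due: unless something else is named, an energy here is an electronic energy at B3LYP-D3/TZVP in the gas phase, and a barrier is counted from the reactant as the data set optimised it on its own. Bond orders and charges are ours, at B3LYP-D3(BJ)/def2-SVP on the geometries of the RGD1 data set; the energies are that set's own, at B3LYP-D3/TZVP; the set assigned the saddle point to this reaction with a trained classifier, and it reports no path followed from it at a DFT level.

How high is the climb? The calculation gives a 97.2 kcal/mol barrier in electronic energy at B3LYP-D3/TZVP in the gas phase (above the reactant as the data set optimised it on its own). How do the two sides compare? It gives a reaction energy of 44.5 kcal/mol in electronic energy at B3LYP-D3/TZVP in the gas phase (between the molecules of the two sides, each as the data set optimised it on its own). And the way back? For that the calculation gives a reverse barrier of 52.7 kcal/mol in electronic energy at B3LYP-D3/TZVP in the gas phase (above the product as the data set optimised it on its own).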